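The step as drawn is `FC(F)[C:4]#[N+:5][S-:9].CO[C:8]1=[CH:7]CCCC1=O>>CO[C@@:8]12C(=O)CCC[C@@H:7]1[S:9][N:5]=[C:4]2C(F)F`. On the left, C4 carries a difluoromethyl group and is triply bonded to N5, which bears a formal positive charge. S9 stands at the end of that chain with a formal negative charge. The partner is a six-membered ring in which C8 carries a methoxy group and stands next to the ketone carbon. C7, joined to C8 by the double bond, carries one hydrogen and a ring methylene group.

What has changed on the right? C4-C8 and S9-C7 are new bonds, and a five-membered ring of C4, N5, S9, C7 and C8 now shares an edge with the six-membered ring. C8-C7 drops to a single bond, and C4-N5 drops to a double bond.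

As drawn, from left to right, this step is a 1,3-dipolar cycloaddition of a nitrile sulfide to an alkene.

Where do the geometries come from? The saddle point and the minima on both sides were optimised at B3LYP-D3(BJ)/def2-SVP, and each further level is a single point on those geometries.

How high is the barrier? For the energies of this step, barriers are counted from the separated molecules; unless something else is named they are given in electronic energy, in the gas phase, at B3LYP-D3(BJ)/def2-SVP. The geometry's own level gives a 2.2 kcal/mol barrier in electronic energy above the separated molecules at B3LYP-D3(BJ)/def2-SVP in the gas phase. The first single point gives a 5.7 kcal/mol barrier in electronic energy above the separated molecules at PBE0-D3(BJ)/def2-TZVP//B3LYP-D3(BJ)/def2-SVP in the gas phase. The second single point gives a 9.0 kcal/mol barrier in electronic energy above the separated molecules at ωB97X-D/6-311+G(d,p)//B3LYP-D3(BJ)/def2-SVP in the gas phase.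

And what separates the two sides of the step? The geometry's own level returns a reaction energy of -41.6 kcal/mol in electronic energy between the separate, relaxed molecules of the two sides at B3LYP-D3(BJ)/def2-SVP in the gas phase. The first single point returns a reaction energy of -46.0 kcal/mol in electronic energy between the separate, relaxed molecules of the two sides at PBE0-D3(BJ)/def2-TZVP//B3LYP-D3(BJ)/def2-SVP in the gas phase. The second single point returns a reaction energy of -46.3 kcal/mol in electronic energy between the separate, relaxed molecules of the two sides at ωB97X-D/6-311+G(d,p)//B3LYP-D3(BJ)/def2-SVP in the gas phase.

By how much does each single-point barrier differ from the barrier at the geometry's own level? Going from B3LYP-D3(BJ)/def2-SVP to PBE0-D3(BJ)/def2-TZVP//B3LYP-D3(BJ)/def2-SVP, in electronic energy in the gas phase, raises the barrier, counted from the separated molecules, by 3.6 kcal/mol. For the second single point, going from B3LYP-D3(BJ)/def2-SVP to ωB97X-D/6-311+G(d,p)//B3LYP-D3(BJ)/def2-SVP, in electronic energy in the gas phase, raises the barrier, counted from the separated molecules, by 6.8 kcal/mol.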